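`Fc1ccc([C:1]#[N+:5][CH-:6][C:4](C(F)(F)F)=[O:3])cc1`

Start with the groups on the atoms that react. C1 carries a fluorophenyl ring, with the fluorine para to C1, and is triply bonded to N5, which has the formal plus charge. N5 is joined to C6, a carbon with one hydrogen and the formal minus charge. C6 is joined to C4, and C4 carries the trifluoromethyl group and the carbonyl oxygen O3. So the fluorophenyl ring stands at one end of the chain, and the trifluoromethyl group stands next to the oxygen at the other end. The whole step as drawn: `Fc1ccc([C:1]#[N+:5][CH-:6][C:4](C(F)(F)F)=[O:3])cc1>>Fc1ccc(-[c:1]2[o:3][c:4](C(F)(F)F)[cH:6][n:5]2)cc1`

As drawn, from left to right, this step is a ring closure of a C-acyl nitrile ylide to an oxazole.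

Reading the labels, one bond is drawn as new: C1-O3. It joins the two ends of the chain C1, N5, C6, C4, O3, so a ring of five atoms closes. In the drawn product, C1 lies between O3 and N5 and keeps the fluorophenyl ring, C4 lies next to O3 and keeps the trifluoromethyl group, and C6 keeps its hydrogen. The same atoms stand on both sides, and the product is drawn with no formal charges.

The saddle point and the minima on both sides were optimised at B3LYP-D3(BJ)/def2-SVP, and every other level here is a single point on those geometries. What I want written down: how high is the barrier at the geometry's own level? What does each other level give for this same saddle point? What reaction energy goes with each? How far does each barrier stand from the geometry's own value?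

The setting, unless another is named: electronic energy, B3LYP-D3(BJ)/def2-SVP, the gas phase, with a barrier measured from the reactant at its lowest located minimum. The step has a barrier of 1.2 kcal/mol in electronic energy above the reactant at its lowest located minimum at B3LYP-D3(BJ)/def2-SVP in the gas phase.

From here on I keep the single points in one order. The first single point gives a barrier of 1.3 kcal/mol in electronic energy above the reactant at its lowest located minimum at B3LYP/6-31G(d)//B3LYP-D3(BJ)/def2-SVP in the gas phase. Second in the order comes a barrier of 2.0 kcal/mol in electronic energy above the reactant at its lowest located minimum at B3LYP/def2-SVP//B3LYP-D3(BJ)/def2-SVP in the gas phase. The third entry is a barrier of 1.3 kcal/mol in electronic energy above the reactant at its lowest located minimum at ωB97X-D/def2-SVP//B3LYP-D3(BJ)/def2-SVP in the gas phase. The closing entry for this saddle point is a barrier of 0.6 kcal/mol in electronic energy above the reactant at its lowest located minimum at ωB97M-V/def2-TZVP//B3LYP-D3(BJ)/def2-SVP in the gas phase.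

Now the other end of the path, the product with its finished ring. The geometry's own level gives a reaction energy that comes to -39.5 kcal/mol in electronic energy between the reactant and the product, each at its lowest located minimum at B3LYP-D3(BJ)/def2-SVP in the gas phase. In the same order of single points, the first entry is a reaction energy that comes to -40.9 kcal/mol in electronic energy between the reactant and the product, each at its lowest located minimum at B3LYP/6-31G(d)//B3LYP-D3(BJ)/def2-SVP in the gas phase. Second comes a reaction energy that comes to -39.0 kcal/mol in electronic energy between the reactant and the product, each at its lowest located minimum at B3LYP/def2-SVP//B3LYP-D3(BJ)/def2-SVP in the gas phase. Third comes a reaction energy that comes to -46.9 kcal/mol in electronic energy between the reactant and the product, each at its lowest located minimum at ωB97X-D/def2-SVP//B3LYP-D3(BJ)/def2-SVP in the gas phase. The closing entry is a reaction energy that comes to -47.6 kcal/mol in electronic energy between the reactant and the product, each at its lowest located minimum at ωB97M-V/def2-TZVP//B3LYP-D3(BJ)/def2-SVP in the gas phase.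

Back to the barrier, and to the distance of each single point from the geometry's own value, in the same order of levels. For the first, going from B3LYP-D3(BJ)/def2-SVP to B3LYP/6-31G(d)//B3LYP-D3(BJ)/def2-SVP, in electronic energy in the gas phase, moves the barrier, counted from the reactant at its lowest located minimum, by 0.1 kcal/mol: the two values count as about the same. For the second, going from B3LYP-D3(BJ)/def2-SVP to B3LYP/def2-SVP//B3LYP-D3(BJ)/def2-SVP, in electronic energy in the gas phase, moves the barrier, counted from the reactant at its lowest located minimum, by 0.8 kcal/mol: the two values count as about the same. For the third, going from B3LYP-D3(BJ)/def2-SVP to ωB97X-D/def2-SVP//B3LYP-D3(BJ)/def2-SVP, in electronic energy in the gas phase, moves the barrier, counted from the reactant at its lowest located minimum, by 0.1 kcal/mol: the two values count as about the same. For the fourth, going from B3LYP-D3(BJ)/def2-SVP to ωB97M-V/def2-TZVP//B3LYP-D3(BJ)/def2-SVP, in electronic energy in the gas phase, moves the barrier, counted from the reactant at its lowest located minimum, by 0.6 kcal/mol: the two values count as about the same.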